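Question: for the addition of `CC(N)=O` to `[NH2+]=CN[O-]`, which gives `CC(=O)ONC(N)N`, describe how the bonds change along the path, where the transition state lies and how high the barrier is.

Answer. The structures come first. In `[NH2+]=[CH:6][NH:3][O-:2]` the carbon C6 carries one hydrogen, is drawn with a double bond to a positively charged nitrogen that bears two hydrogens, and is joined by a single bond to N3. N3 carries one hydrogen and the oxygen O2, which bears the formal negative charge. In `C[C:9](=O)[NH2:5]` the carbon C9 holds a methyl group, a doubly bonded oxygen and the amino nitrogen N5. In the product `C[C:9](=O)[O:2][NH:3][CH:6](N)[NH2:5]` the acetyl group sits on O2, and N5 sits on C6 beside the other amino group. Reading reactants against product gives three changes. C6-N5 forms. C9-O2 forms. C9-N5 breaks. The amino group therefore leaves the acetyl carbon and ends on C6, while the acetyl carbon ends on O2. The reacting atoms O2, N3, C6, N5 and C9 close a ring of five atoms in the transition state.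

Three things are open. Where do the atoms stand at the reactant end of the bond changes, and what is the energy there? Where on the path does the transition state lie? Do the new bond at C9 and the old bond at C9 change together or one after the other?

Two conventions are needed for what comes next. For the energies, energies are given in electronic energy at B3LYP-D3(BJ)/def2-SVP in the gas phase, unless something else is named, and a barrier is counted from the complex of the two partners. For the bonds, by bond order is meant the Wiberg bond order in the IAO basis, by charge the IAO charge.

Start at the reactant end and look at the two open contacts of the ring, from N5 to C6 and from O2 to C9, and at the amide bond that is still closed. The calculation gives that 1% into the stretch of the path in which the bonds change, the electronic energy at B3LYP-D3(BJ)/def2-SVP in the gas phase stands at 15.5 kcal/mol above the complex of the two partners; C6-N5 is 2.72 Å long (bond order 0.02), C9-O2 is 2.36 Å long (0.07), C9-N5 is 1.39 Å long (1.16).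

The next place to look is the middle of the stretch, with the same three distances in view: the two contacts that are closing and the bond from the acetyl carbon to its nitrogen. According to the calculation, 50% into that stretch the energy stands at 39.6 kcal/mol; C6-N5 is 1.95 Å long (bond order 0.48), C9-O2 is 1.66 Å long (0.60), C9-N5 is 1.56 Å long (0.81).

Where is the top of the profile? The calculation places it as follows: the transition state comes at 48% of the stretch of the path in which the bonds change. Its height comes out of the calculation as a barrier of 39.7 kcal/mol in electronic energy above the complex of the two partners at B3LYP-D3(BJ)/def2-SVP in the gas phase. On the same geometries the calculation also gives a barrier of 36.6 kcal/mol in electronic energy above the complex of the two partners at ωB97M-V/def2-TZVP//B3LYP-D3(BJ)/def2-SVP in the gas phase.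

There remains the question of the sequence at C9, where one partner arrives and another departs. By the calculated bond orders, along the path C9-N5 lags behind C9-O2.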